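The first thought on seeing `CCC(=O)C(C)(C)[c:4]1[n:8][s:1][c:3](=O)[o:2]1>>CCC(=O)C(C)(C)[C:4]#[N+:8][S-:1].O=[C:3]=[O:2]` goes to the five-membered ring on the left of the arrow. The step drawn here, read from left to right, is a loss of carbon dioxide from a 1,3,4-oxathiazol-2-one to a nitrile sulfide. Five atoms make up that ring: S1, C3, O2, C4 and N8. C3 carries a doubly bonded oxygen outside the ring. C4 carries a quaternary carbon with two methyl groups and a propanoyl group, and that side chain stands unchanged on the right of the arrow. Two ring bonds break, C4-O2 and S1-C3. What remains of the ring is a chain of C4, N8 and S1, drawn with a triple bond between C4 and N8, a positive charge on N8 and a negative charge on S1. C3 and O2 leave with the outer oxygen as carbon dioxide, so C3-O2 rises to a double bond.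

The forecaster reasoned that the ring would lose its delocalization on the way up, while the fragments would gain theirs only at the end of the path. It thought that the nitrile sulfide would be a high-energy, weakly bound dipole. The forecaster concluded that the step would not be strongly downhill. The forecaster inferred a figure for the barrier from these two points. For the two breaking bonds, the forecaster reasoned that S1-C3 should stretch the furthest, because it should be long and weak in the reactant and sulfur should tolerate partial negative charge. The forecaster expected C4-O2 to lag behind, since it should be shorter and stronger and the growing triple bond at C4 should support it. The forecaster assigned a length to each bond on these grounds of strength and support. The forecaster concluded that the transition state would be central, neither clearly like the reactant nor clearly like the products.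

Now the calculation, starting with the shape of the path. The path has a single stage. The saddle point on it has a single imaginary frequency of 386i cm-1.

The carbon-oxygen bond comes next. The intact ring has C4-O2 measuring 1.37 Å at the reactant end of the path, and the saddle point has C4-O2 measuring 2.07 Å at the transition state. The forecast of 1.85 Å for C4-O2 came out 0.22 Å too short.

Over at the sulfur end of the ring, the drawing starts from S1-C3 measuring 1.79 Å at the reactant end of the path, and the saddle point has S1-C3 measuring 2.17 Å at the transition state. The forecast of 2.30 Å for S1-C3 came out 0.13 Å too long, which counts as a hit.

Lengths alone leave open how much of each bond is gone at the top of the climb. By bond order is meant the Wiberg bond order in the IAO basis, by charge the IAO charge, at B3LYP-D3(BJ)/def2-SVP. The saddle point carries a C4-O2 bond order of 0.25 at the transition state and an S1-C3 bond order of 0.54. The two bonds on their way to the products stand at a C4-N8 bond order of 2.28 and a C3-O2 bond order of 1.53. C4-O2 has covered 76% of the way to its product bond order, and S1-C3 has covered 48% of the way to its product bond order. The two breaking bonds have made 62% of their change in bond order on average, and the optimised structure has a synchronicity of 0.78 at the transition state. The blind forecast that the transition state would be central does not hold: the saddle point is late.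

Next comes the relation between the two breaking bonds. C4-O2 is further along than S1-C3 at the transition state. Along the path C4-O2 changes before S1-C3. The motion at the saddle point tells the same thing in its own units: of the stretching of the two breaking bonds in the imaginary mode, C4-O2 makes up 62%. The blind forecast that S1-C3 would stretch the furthest, with C4-O2 lagging behind, does not hold.

A look at the atoms that leave as carbon dioxide comes next. O2 carries a charge of -0.30 e on O2 at the reactant end of the path and a charge of -0.45 e on O2 at the transition state. Its neighbour C3 carries a charge of 0.36 e on C3 at the reactant end of the path and a charge of 0.51 e on C3 at the transition state.

That leaves the energy of the step. Unless something else is named, an energy here is an electronic energy at ωB97M-V/def2-TZVP on geometries from B3LYP-D3(BJ)/def2-SVP in the gas phase, and a barrier is counted from the reactant at its lowest located minimum. Between the two sides of the arrow stands a 22.1 kcal/mol reaction energy in electronic energy between the separate, relaxed molecules of the two sides at ωB97M-V/def2-TZVP//B3LYP-D3(BJ)/def2-SVP in the gas phase.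

How much does the surrounding medium matter for the climb? Going from the gas phase to the SMD (solvation model based on density) continuum model of acetonitrile at B3LYP-D3(BJ)/def2-SVP, in electronic energy, lowers the barrier, counted from the reactant at its lowest located minimum, by 1.8 kcal/mol. For the other medium, going from the gas phase to the SMD (solvation model based on density) continuum model of toluene at B3LYP-D3(BJ)/def2-SVP, in electronic energy, moves the barrier, counted from the reactant at its lowest located minimum, by 0.8 kcal/mol, which counts as about the same.

The height of the climb itself depends on the method used for the energy. With the saddle point and the minima on both sides kept as optimised at B3LYP-D3(BJ)/def2-SVP, the barrier in electronic energy above the reactant at its lowest located minimum in the gas phase comes to 31.9 kcal/mol at B3LYP-D3(BJ)/def2-SVP, 32.3 kcal/mol at B3LYP/6-31G(d), 35.6 kcal/mol at M06-2X/6-311+G(d,p), 35.7 kcal/mol at ωB97X-D/6-311+G(d,p) and 38.6 kcal/mol at ωB97M-V/def2-TZVP. The blind forecast of 32.0 kcal/mol for the barrier in electronic energy above the reactant at its lowest located minimum at ωB97M-V/def2-TZVP//B3LYP-D3(BJ)/def2-SVP in the gas phase came out 6.6 kcal/mol too low.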